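Start with what sits on the reacting atoms. In the dipole `CC(=O)[C:9]#[N+:3][N-:5]C`, C9 carries an acetyl group and is joined to N3, which is joined to N5, and N5 carries a methyl group. In the alkyne `N#C[C:6]#[CH:8]`, C6 bears a cyano group and C8 bears only a hydrogen. The bonds C9-C6 and N5-C8 form, which closes the five-membered ring of `CC(=O)c1nn(C)cc1C#N`, with the acetyl and cyano groups on neighbouring ring carbons.

From the structures alone, the forecaster reasoned that the dipole would push electrons into the cyano-substituted alkyne, so that the barrier should be low. It reasoned that the acetyl group would take some of that push away and that the methyl group would give some back. The forecaster judged this way of joining the ends to be the electronically less matched one, and it expected acetyl and cyano to come close together on the way. It therefore expected a barrier somewhat above that of the best orientation. For the reaction energy, the forecaster argued that trading two pi bonds for two sigma bonds and ending in a pyrazole should release a great deal of energy, and that the acetyl group's conjugation with the dipole would trim a little of it.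

Now for the energies, and a word on how they are quoted: the level is ωB97M-V/def2-TZVP//B3LYP-D3(BJ)/def2-SVP in the gas phase and the energies are given in electronic energy, unless something else is named; a barrier is counted from the separated molecules. For the climb to the saddle point the calculation finds a barrier in electronic energy above the separated molecules at ωB97M-V/def2-TZVP//B3LYP-D3(BJ)/def2-SVP in the gas phase that comes to 5.5 kcal/mol. The blind forecast of 11.0 kcal/mol for the barrier in electronic energy above the separated molecules at ωB97M-V/def2-TZVP//B3LYP-D3(BJ)/def2-SVP in the gas phase came out 5.5 kcal/mol too high. The product side comes out with a -117.4 kcal/mol reaction energy in electronic energy between the separate, relaxed molecules of the two sides at ωB97M-V/def2-TZVP//B3LYP-D3(BJ)/def2-SVP in the gas phase. On the energy released, the blind forecast of -75.0 kcal/mol for the reaction energy in electronic energy between the separate, relaxed molecules of the two sides at ωB97M-V/def2-TZVP//B3LYP-D3(BJ)/def2-SVP in the gas phase came out 42.4 kcal/mol too high.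

The same saddle point can be quoted from another starting point. The two partners form a complex on their way in, and from there one gets a barrier in electronic energy above the complex of the two partners at ωB97M-V/def2-TZVP//B3LYP-D3(BJ)/def2-SVP in the gas phase that comes to 9.9 kcal/mol.

Next, the method. Keeping the structures fixed, on the geometries optimised at B3LYP-D3(BJ)/def2-SVP, the saddle point's and those of the minima on both sides, the barrier in electronic energy above the separated molecules in the gas phase comes to 1.4 kcal/mol at B3LYP-D3(BJ)/def2-SVP, 4.1 kcal/mol at ωB97X-D/def2-SVP, 7.2 kcal/mol at ωB97X-D/def2-TZVP and 5.5 kcal/mol at ωB97M-V/def2-TZVP.

Finally the surroundings, polar medium and then the hydrocarbon one. In the calculation, going from the gas phase to a conductor-like polarizable continuum model of acetonitrile at B3LYP-D3(BJ)/def2-SVP, in electronic energy, raises the barrier, counted from the separated molecules, by 1.3 kcal/mol. With the other treatment of the same solvent, going from the gas phase to the SMD (solvation model based on density) continuum model of acetonitrile at B3LYP-D3(BJ)/def2-SVP, in electronic energy, moves the barrier, counted from the separated molecules, by 0.7 kcal/mol, which counts as about the same. As for the aromatic solvent, going from the gas phase to the SMD (solvation model based on density) continuum model of toluene at B3LYP-D3(BJ)/def2-SVP, in electronic energy, moves the barrier, counted from the separated molecules, by 0.5 kcal/mol, which counts as about the same.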